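In the reaction `C1COC([C@@H:6]2[N:8]=[CH:9][CH2:4]2)O1>>C1COC(/[CH:6]=[N:8]\[CH:9]=[CH2:4])O1`, the bonds to be made and broken all lie among the labelled atoms C4, C6, N8 and C9. As drawn, from left to right, this step is a four-electron ring opening of a 1-azetine. The reactant is a four-membered ring of these atoms, in the sequence C6, N8, C9, C4. N8 and C9 share the double bond of that ring, and C9 carries one hydrogen. C4 is a ring methylene joined to C9 and C6. C6 carries one hydrogen and, outside the four-membered ring, the acetal carbon of a five-membered dioxolane ring, whose two oxygens are both bonded to that carbon. C6 is the one stereocentre of the reactant, with N8, C4, the acetal carbon and hydrogen as its four neighbours. The dioxolane ring stands outside the reacting atoms, and none of its bonds changes. C4-C6 is the one bond that breaks. The four atoms remain connected as the chain C4, C9, N8, C6, and the orders of the bonds along that chain change. C9-N8 drops to a single bond. C4-C9 rises to a double bond, and N8-C6 rises to a double bond. The product is an open chain: C6 bears the dioxolane ring and its hydrogen and is doubly bonded to N8, C4 is a terminal methylene doubly bonded to C9, and N8 links the two double bonds. Electronic energies in the gas phase, barriers from the reactant at its lowest located minimum; both levels on geometries from B3LYP-D3(BJ)/def2-SVP. The barrier of this step: 35.7 kcal/mol at B3LYP-D3(BJ)/def2-SVP; 38.1 kcal/mol at ωB97M-V/def2-TZVP; the move, +2.4 kcal/mol. For that change the class's median is +3.7 kcal/mol over 328 steps computed alike; eight of ten lie between +2.7 kcal/mol and +5.3 kcal/mol; this step lies under the lower end of that span. What to allow for on a next step of this class computed alike: 1.6 kcal/mol around the barrier at B3LYP-D3(BJ)/def2-SVP with the class's median added, as in eight of ten or more of these steps. This step's own sum, 39.4 kcal/mol, misses its barrier at ωB97M-V/def2-TZVP by 1.3 kcal/mol: within the allowance.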